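What actually happens to the bonds when this peracid meets this sulfoxide?

That is a fair thing to ask, and the patient way to answer it is to begin at the reactant end of the path, with every bond exactly as drawn: `CC[S@@:1](=O)COC.C1CC1[C:3](=[O:6])[O:8][OH:5]>>CC[S:1](=O)(COC)=[O:5].C1CC1[C:3]([OH:6])=[O:8]`. As drawn, from left to right, this step is an oxidation of a sulfoxide to a sulfone by a peracid. The barrier is computed for the neutral sulfoxide and the neutral peracid in the gas phase, so it gives no rate, and this step alone does not show how a sulfoxide compares with its sulfide.

Take the two left-hand structures one at a time. In `CC[S@@:1](=O)COC`, S1 carries an ethyl group, a methoxymethyl group and one oxygen. In `[O:6]=[C:3]([O:8][OH:5])C1CC1`, a three-membered carbon ring bears C3, and C3 carries the doubly bonded O6 and the singly bonded O8. O8 is joined to O5, and O5 holds H5. Now read the right-hand side. S1 carries two oxygens, the one it had and O5, and the former H5 is bonded to O6. O5 is the atom that changes partners: O8 and H5 on the left, S1 alone on the right. Two bonds must form, S1-O5 and H5-O6. Two must break, O5-H5 and O5-O8. Around C3 the roles of the two oxygens swap: C3-O6 drops to a single bond, and O8-C3 rises to a double bond. The ethyl group, the methoxymethyl group and the ring stay as drawn.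

Those are the structures, and now we walk the path. What follows is electronic energy at B3LYP-D3(BJ)/def2-SVP in the gas phase, with each barrier counted from the complex of the two partners, wherever nothing else is named. Throughout, bond orders are Wiberg bond orders in the IAO basis and charges are IAO charges.

Look at O5 and its neighbours S1 and O8 on the climb: at 26% of the stretch of the path in which the bonds change, the electronic energy at B3LYP-D3(BJ)/def2-SVP in the gas phase is 12.5 kcal/mol above the complex of the two partners, with S1-O5 at 2.24 Å (bond order 0.25), H5-O6 at 1.72 Å (0.11), O5-H5 at 1.00 Å (0.74), O5-O8 at 1.70 Å (0.63).

Where does the transition state lie? The transition state is reached at 32% of the stretch of the path in which the bonds change. At that point the calculation has a barrier that comes to 12.7 kcal/mol in electronic energy above the complex of the two partners at B3LYP-D3(BJ)/def2-SVP in the gas phase. Beside it stands a barrier that comes to 22.2 kcal/mol in electronic energy above the complex of the two partners at ωB97M-V/def2-TZVP//B3LYP-D3(BJ)/def2-SVP in the gas phase.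

How far have the bond changes come there? Judged by how far the bond changes have come at the transition state, 21% on average (under 40% early, over 60% late), the transition state is early; the per cent of the stretch says where it lies on the way, which is another measure.

Do the four bonds change together or one after the other? Along the path S1-O5 lags behind O5-O8, and along the path S1-O5 changes before H5-O6. Take O5 again: O5-O8 has made half of its change by 38% of the stretch of the path in which the bonds change, and S1-O5 has made half of its change by 58% of that stretch. Then H5: along the path H5-O6 and O5-H5 change together. The path has a single stage.

Now turn to H5, between O5 and O6, and to S1-O5 once more: at 99% of the stretch of the path in which the bonds change, the electronic energy at B3LYP-D3(BJ)/def2-SVP in the gas phase is 33.2 kcal/mol below the complex of the two partners, with S1-O5 at 1.61 Å (bond order 1.00), H5-O6 at 1.07 Å (0.66), O5-H5 at 1.56 Å (0.19), O5-O8 at 2.36 Å (0.02). The point at 99% of that stretch is not the path's end: its energy stands 29.5 kcal/mol above the minimum at the product end of the path. The step carries a reaction energy that comes to -62.7 kcal/mol in electronic energy between the minima at the two ends of the path at B3LYP-D3(BJ)/def2-SVP in the gas phase. A basis as small as def2-SVP describes oxidised sulfur poorly. B3LYP-D3(BJ)/def2-SVP puts this step's reaction energy too high: on the same geometries ωB97M-V/def2-TZVP gives -76.4 kcal/mol.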